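What has to happen to the atoms in this reaction: `COc1ccc([S@@:6](=[O:8])[C@@H:7](C)[CH3:2])cc1>>COc1ccc([S:6][OH:8])cc1.C[CH:7]=[CH2:2]`?

The step drawn here, read from left to right, is a sulfoxide syn elimination.

One bond has to be made, H2-O8, and two have to be broken, H2-C2 and C7-S6. The reactant is a sulfoxide: its sulfur, S6, carries the oxygen O8 by a double bond, a para-methoxyphenyl ring and the carbon C7. The sulfur is drawn as a stereocentre. C7 bears one hydrogen and two methyl groups, alike as drawn; C2 is the carbon of one of them, and H2 is one of its three hydrogens. In the step, H2 passes from C2 to O8, and S6 gives up C7. C2-C7 rises to a double bond, and the sulfur-oxygen link, drawn double in the reactant, is drawn single in the product. Two molecules come out. One is the sulfenic acid, whose sulfur carries a hydroxyl group made of O8 and the former H2. The other is propene, with C7 as its methyl-bearing alkene carbon and C2 as its methylene end.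

Every structure stays as optimised in the gas phase; a solvent model changes the energy alone; one level serves throughout, B3LYP-D3(BJ)/def2-SVP, and the energies are electronic; barriers are heights above the reactant at its lowest located minimum. The barrier of this step is 25.1 kcal/mol in a conductor-like polarizable continuum model of acetonitrile, 24.2 kcal/mol in the SMD (solvation model based on density) continuum model of acetonitrile, and the shift is -0.9 kcal/mol. Looking at all 96 counted steps of this class, the shifts centre on a median of -0.8 kcal/mol, with eight of ten inside -1.0 kcal/mol to -0.4 kcal/mol; this step, itself counted, lies within that span. With a further step of the class in view, take 0.8 kcal/mol off the value in the conductor-like model of acetonitrile, and the result estimates that step's barrier in the SMD model of acetonitrile, the margin being 0.4 kcal/mol, the farthest that the span runs from its median; that margin is on the change of model alone. On the present step 25.1 kcal/mol less 0.8 kcal/mol comes out at 24.3 kcal/mol, while the SMD model of acetonitrile gives 24.2 kcal/mol, a distance of 0.1 kcal/mol, inside the margin; had nothing been taken off, 0.9 kcal/mol would lie between the two. On the same geometries the more reliable ωB97M-V/def2-TZVP puts this step's gas-phase barrier 12.4 kcal/mol higher than B3LYP-D3(BJ)/def2-SVP does.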